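`C[C:2](C)=[CH2:9].O=[N+]([O-])c1cccc([C:1](=[O:4])[O:3][OH:5])c1>>C[C:2]1(C)[CH2:9][O:5]1.O=[N+]([O-])c1cccc([C:1]([OH:4])=[O:3])c1`

`C[C:2]([N+](=O)[O-])=[CH2:9].O=[N+]([O-])c1cccc([C:1](=[O:4])[O:3][OH:5])c1>>C[C@@:2]1([N+](=O)[O-])[CH2:9][O:5]1.O=[N+]([O-])c1cccc([C:1]([OH:4])=[O:3])c1`

As drawn, from left to right, either reaction is an epoxidation of an alkene by a peracid (the Prilezhaev reaction).

The oxidant and the reacting carbon-carbon double bond stay the same in both reactions. The methyl member and the nitro member share the peracid `[O:4]=[C:1]([O:3][OH:5])c1cccc([N+](=O)[O-])c1`, a benzene ring that carries a nitro group and, meta to it, the peroxy acid group. In that group C1 stands on the ring, with a double bond to O4 and a single bond to O3; O3 is bonded to O5, and O5 carries H5. Each alkene has a double bond between C2 and a methylene end, C9, and each has one methyl group on C2 that is common to both members.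

In both reactions C9-O5, C2-O5 and H5-O4 form, while O5-H5 and O5-O3 break. C9-C2 drops to a single bond, C1-O4 drops to a single bond, and O3-C1 rises to a double bond.

The one group that is changed is the remaining substituent on C2: a methyl group in the methyl member, a nitro group, bonded through its nitrogen, in the nitro member. It sits directly on an atom that gains a bond.

Each reaction gives an epoxide and a carboxylic acid. The epoxide has a three-membered ring of two carbons and one oxygen. Its C2 keeps the substituents it had in the alkene. The acid is the same in both members: C1 now has a double bond to O3 and a single bond to O4, which carries the former H5.

No structure is optimised anew in the solvent model: the geometries are the gas-phase ones; for either member a barrier is the height above the separated molecules; the barriers are given in electronic energy, all of them at B3LYP-D3(BJ)/def2-SVP; no lower barrier is named where the two lie within 1.0 kcal/mol.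

In the gas phase one finds a barrier of 8.0 kcal/mol for the methyl member and of 15.1 kcal/mol for the nitro member; between the two lies a gap of 7.1 kcal/mol, the methyl member being the lower.

In a conductor-like polarizable continuum model of acetonitrile the barrier is 6.2 kcal/mol for the methyl member and 14.3 kcal/mol for the nitro member; the methyl member's is the lower by 8.1 kcal/mol.

Between the gas phase and the conductor-like model of acetonitrile the two barriers move by -1.8 kcal/mol (the methyl member) and -0.8 kcal/mol (the nitro member); taken as the nitro member's barrier less the methyl member's, the gap is +7.1 kcal/mol in the gas phase and +8.1 kcal/mol in the conductor-like model of acetonitrile, a move of 1.0 kcal/mol.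

Among 539 counted pairs that 397 reactions of the class form, the median size of a barrier's move is 1.7 kcal/mol, that of a gap's move 0.5 kcal/mol; 1.3 kcal/mol or less is the move of eight gaps in ten; of the 380 pairs whose gap is called in the gas phase, the order in the conductor-like model of acetonitrile is the same in 320, the reverse in 3 and too close to call in 57; this pair is one of those counted.

Turning to a further pair of the class, the gap in the gas phase stands for the gap in the conductor-like model of acetonitrile, give or take 1.3 kcal/mol in eight cases of ten; against a gap's 0.5 kcal/mol, a barrier's own median move is 1.7 kcal/mol: twice as much or more; what is counted is what the change of medium does to a pair's gap, not the error of the continuum model.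

Here the gap moves by 1.0 kcal/mol, which is within the allowance of 1.3 kcal/mol; the pair's order holds: the methyl member has the lower barrier in the gas phase and in the conductor-like model of acetonitrile.

How often such an estimate holds was counted on some computed cases of the class; for further cases it may hold less often.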